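I start with what is drawn. The reactant is `C=[C:9](O)[CH2:8][CH:1](O)[CH:3](O)[OH:7]`. C3 carries two hydroxyl groups, and one of them is O7 with H7 on it. C1 sits next to C3 and carries a hydroxyl group of its own. C8 is a methylene group between C1 and C9. C9 bears a hydroxyl group and a double bond to a terminal methylene carbon.

Now the products: `[O:7]=[CH:3]O` from C3, and two molecules of `C=CO`, one built on C1 and C8, the other on C9.

I list the changes. C9-H7 forms. O7-H7 breaks. C3-C1 breaks. C8-C9 breaks. C3-O7 rises to a double bond. C1-C8 rises to a double bond. I count the ring of reacting atoms: O7, C3, C1, C8, C9 and H7. Six atoms.

What would one expect from the structures alone? The forecaster reasoned that the lone pair on O7 would push toward C3 as H7 leaves, and that this push would drive C3-C1 apart. It reasoned that this cleavage is coupled most directly to the departing hydrogen, so C3-C1 should lengthen ahead of C8-C9. C8-C9 was expected to give way only once H7 had travelled toward C9. The forecaster pictured a stage of carbonyl formation and then a stage of enol release, and it expected both to pass over a single saddle. The forecaster thought that three stable fragments should keep the transition state from lying late, and it expected partly stretched heavy-atom bonds to place it in the middle. For the barrier, the forecaster argued that the cost of cutting two carbon-carbon bonds would be offset by the cyclic hydrogen transfer and by the hydroxyl groups.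

Now I walk the path. Two conventions before any number. For the energies, what follows is electronic energy at B3LYP-D3(BJ)/def2-SVP in the gas phase wherever nothing else is named, with each barrier counted from the minimum at the reactant end of the path. For the bonds, by bond order is meant the Wiberg bond order in the IAO basis.

I go to the top and look at all four bonds of the ring that form or break. Where is H7 between O7 and C9, and how do the two carbon-carbon bonds stand? The calculation finds that at 44% of the stretch of the path in which the bonds change the electronic energy at B3LYP-D3(BJ)/def2-SVP in the gas phase is 78.2 kcal/mol above the minimum at the reactant end of the path, with C9-H7 at 1.24 Å (bond order 0.56), O7-H7 at 1.34 Å (0.32), C3-C1 at 1.99 Å (0.49), C8-C9 at 2.04 Å (0.43). That point is the saddle: the transition state comes at 44% of the stretch of the path in which the bonds change. Among the bonds there, at the transition state, C9-H7, O7-H7 and C8-C9 are about equally far along.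

On the location, the blind forecast that the transition state would be central holds: judged by how far the bond changes have come, the transition state is central.

What of the sequence of the two carbon-carbon bonds? In the calculation C3-C1 reaches half of its change at 45% of the stretch of the path in which the bonds change, while C8-C9 reaches half of its change at 41% of that stretch. The blind forecast that C3-C1 would change before C8-C9 along the path stays open: the calculation does not settle it.

As to the shape of the path, the forecast that the path would run in two stages does not hold: the path runs in one stage.

I move on to the product end. Here I check whether H7 has settled on C9 and how the fragments stand apart. The computed path shows that at 100% of the stretch of the path in which the bonds change the electronic energy at B3LYP-D3(BJ)/def2-SVP in the gas phase is 36.7 kcal/mol above the minimum at the reactant end of the path, with C9-H7 at 1.07 Å (bond order 0.87), O7-H7 at 1.76 Å (0.05), C3-C1 at 2.53 Å (0.04), C8-C9 at 2.52 Å (0.04).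

Now the height. The path's own top corresponds to a barrier in electronic energy above the minimum at the reactant end of the path at B3LYP-D3(BJ)/def2-SVP in the gas phase that comes to 78.2 kcal/mol. Beside it stands a barrier in electronic energy above the minimum at the reactant end of the path at ωB97M-V/def2-TZVP//B3LYP-D3(BJ)/def2-SVP in the gas phase that comes to 89.6 kcal/mol. Concerning the height, the blind forecast of 36.0 kcal/mol for the barrier in electronic energy above the minimum at the reactant end of the path at B3LYP-D3(BJ)/def2-SVP in the gas phase was 42.2 kcal/mol too low.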